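Two groups stand side by side on this pyridine ring: an azide and a trifluoromethyl group, on neighbouring carbons. The reaction as drawn is `FC(F)(F)c1ccc[n:1][c:6]1[N:8]=[N+:4]=[N-:3]>>FC(F)(F)c1ccc[n:1]2[n:3][n:4][n:8][c:6]12`. C6 is the carbon that holds the azide, and it has the ring nitrogen N1 on one side and the carbon with the trifluoromethyl group on the other. The azide is tied to C6 through N8 and runs on through N4 to N3, its open end. N4 carries the formal plus charge and N3 the formal minus charge. The trifluoromethyl group has no label in the drawing, and none of its bonds changes.

Now count along the chain: N1, C6, N8, N4, N3. That makes five atoms, so a bond from N3 back to N1 closes a ring of five. This is what the product side shows: N1-N3 is the new bond, and the azide has become part of a ring of four nitrogens and one carbon. That ring is fused to the six-membered pyridine ring, and the two rings share N1 and C6. N1 stays in the pyridine ring and now has three ring bonds where it had two. C6 keeps its three neighbours, and N8 keeps both of its own. The formal charges of the azide are gone from the drawing. No atom leaves and no atom comes in, so reactant and product are isomers, and no bond breaks as drawn. The whole event happens inside one molecule, with no partner to bring in. The question for the chemist is how high the barrier to this closure is.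

Energies are electronic, at B3LYP-D3(BJ)/def2-SVP; the barrier is counted from the minimum at the reactant end of the path; each number in a solvent rests on single points at the gas-phase geometries and is set against the gas phase; 0.5 kcal/mol or less counts as about the same. For the closure of N3 onto N1 the calculation gives a barrier of 21.0 kcal/mol in the gas phase. The two atoms joined at this saddle point are the ring nitrogen and the open end of the azide. In the conductor-like model acetonitrile lowers the barrier by 1.8 kcal/mol and toluene lowers it by 0.9 kcal/mol. In SMD acetonitrile lowers the barrier by 2.6 kcal/mol and toluene lowers it by 1.4 kcal/mol. For acetonitrile SMD leaves the barrier 0.8 kcal/mol below the conductor-like model's, the larger of the two gaps between the models. The charges are IAO charges. The labelled atoms are the ring nitrogen N1, the ring carbon C6 and the azide nitrogens N8, N4 and N3; at them N1-N3 forms, and C6-N8 and N4-N3 change their bond order. The labelled atoms bear 0.37 e less charge, whatever its sign, at the transition state than at the reactant end of the path. In every 100 steps computed alike whose labelled atoms bear over 0.10 e less charge, signs aside, at the transition state, acetonitrile in the conductor-like model lowers the barrier in 31, raises it in 34 and leaves it about the same in 35: this step belongs to the 31 with the lower barrier; in SMD acetonitrile lowers this step's barrier.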